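`C[C:3](=[CH2:5])[CH2:6][B-:2](F)(F)[N+:7](C)=[CH2:4]>>C[C:3]([CH2:5][CH2:4][N:7](C)[B:2](F)F)=[CH2:6]`

`C[N+:7]([B-:2](F)(F)[CH2:6][C:3](c1cccc(C#N)c1)=[CH2:5])=[CH2:4]>>C[N:7]([B:2](F)F)[CH2:4][CH2:5][C:3](c1cccc(C#N)c1)=[CH2:6]`

The two reactions drawn here belong to one class: read from left to right, each is a transfer of the allyl group from boron to the imine carbon within the adduct of an allylborane with an imine, over a ring of six, giving an aminoborane.

A single group separates the two structures: C3 carries a methyl group in the methyl member and a 3-cyanophenyl group, a benzene ring with a cyano group at the meta position, in the 3-cyanophenyl member. The rest of the drawing is common to both reactants. Boron B2 has four bonds and a formal negative charge; it holds two fluorine atoms, the imine nitrogen N7 and the methylene carbon C6 of the allyl group. N7 has a formal positive charge, a methyl group and a double bond to the methylene carbon C4. C6 is bonded to C3, and C3 is doubly bonded to the terminal methylene carbon C5.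

In both reactions, C5-C4 forms and C6-B2 breaks. C3-C6 rises to a double bond, while C5-C3 and N7-C4 each drop to a single bond. The reacting atoms C5, C3, C6, B2, N7 and C4 make up the ring. The changed group stands on C3, an atom that belongs to neither the forming bond nor the breaking bond; C3 is next to C5 at one side and next to C6 at the other.

Each product is a neutral aminoborane. N7 holds its methyl group, B2 with its two fluorine atoms, and a chain running through C4 and C5 to C3. C3 keeps its methyl or 3-cyanophenyl group and ends in the terminal methylene carbon C6.

Both kinds of energy rest on the geometries computed at B3LYP-D3(BJ)/def2-SVP, and the harmonic frequencies are computed there too; the zero of both barriers is the reactant at its lowest located minimum; the level and the medium stay the same throughout: B3LYP-D3(BJ)/def2-SVP, in the gas phase; no lower barrier is named where the two lie within 1.0 kcal/mol; a free energy here means 298.15 K and an ideal gas at 1 atm for every molecule. In electronic energy one finds a barrier of 12.4 kcal/mol for the methyl member and of 13.6 kcal/mol for the 3-cyanophenyl member; the methyl member's is the lower by 1.2 kcal/mol. The barriers in free energy are 13.5 kcal/mol for the methyl member and 14.8 kcal/mol for the 3-cyanophenyl member: the two lie 1.3 kcal/mol apart, and the methyl member has the lower barrier. The methyl member's barrier moves by +1.1 kcal/mol from electronic energy to free energy, the 3-cyanophenyl member's by +1.2 kcal/mol: the gap (the 3-cyanophenyl member's barrier less the methyl member's) goes from +1.2 kcal/mol to +1.3 kcal/mol and so moves by 0.1 kcal/mol. For the 101 pairs counted in this class, which 97 reactions make up, barriers move by 1.6 kcal/mol in the median, gaps by 0.3 kcal/mol, each taken without its sign; in eight of ten pairs the gap moves by 0.7 kcal/mol at most; where the gap is called in electronic energy, in 71 pairs, the order holds in free energy in 64, turns in none and is too close to call in 7; this pair is among those counted. When a further pair of the class is taken up, the gap in electronic energy carries over to free energy as it is, within 0.7 kcal/mol in eight cases of ten; a single barrier is another matter: its median move, 1.6 kcal/mol, is at least twice the gap's, 0.3 kcal/mol; these numbers leave aside how near the harmonic treatment comes to the truth. This pair's gap moves by 0.1 kcal/mol, within the allowance of 0.7 kcal/mol; the order of the two holds, with the methyl member the lower in electronic energy as in free energy.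

How often such an estimate holds was counted on some computed cases of the class; for further cases it may hold less often.

The members are compared by their boat transition states, and the chair ones are left out.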